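`C[N+:1](=[CH2:2])[CH2-:8].OC[C:7]#[CH:3]>>C[N:1]1[CH2:2][CH:3]=[C:7](CO)[CH2:8]1`

`C[N+:1](=[CH2:2])[CH2-:8].CO[C:7]#[CH:3]>>CO[C:7]1=[CH:3][CH2:2][N:1](C)[CH2:8]1`

The pair shown is made of two reactions of a single class: from left to right as drawn, a 1,3-dipolar cycloaddition of an azomethine ylide to an alkyne each time.

The same azomethine ylide stands on the left-hand side of both the hydroxymethyl member and the methoxy member: N1 carries a methyl group, the formal positive charge, a double bond to C2 and a single bond to C8, and C8 bears the formal negative charge. Its partner on that side is a terminal alkyne, with C3 as the end that bears hydrogen and C7 as the substituted end. The right-hand side is an uncharged five-membered ring of N1, C2, C3, C7 and C8. Two bonds are new there: C2-C3 forms and C8-C7 forms. C2-N1 drops to a single bond, C3-C7 drops to a double bond, and both formal charges are gone. The one group changed is the substituent on C7: in the hydroxymethyl member it is joined through carbon, in the methoxy member through oxygen. On each side it sits directly on C7, an atom whose bonds change.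

What is compared throughout is the electronic reaction energy at B3LYP-D3(BJ)/def2-SVP; a difference of 1.0 kcal/mol or less is too close to call; above that, the lower reaction energy is the more negative or less positive one; for both members the reaction energy is taken between the separate, relaxed molecules of the two sides, right-hand side less left-hand side; the four numbers rest on the structures optimised in the gas phase. Taken in the gas phase, the reaction energy is -88.0 kcal/mol in the hydroxymethyl member's case and -95.9 kcal/mol in the methoxy member's: the methoxy member is lower in reaction energy by 7.9 kcal/mol. For the reaction energy in a conductor-like polarizable continuum model of toluene the calculation returns -85.8 kcal/mol for the hydroxymethyl member and -93.7 kcal/mol for the methoxy member: the methoxy member is lower in reaction energy by 7.9 kcal/mol. Subtracting the hydroxymethyl member's reaction energy from the methoxy member's gives the energy of a formal exchange: the methoxy member's reaction forwards, the hydroxymethyl member's backwards. The hydroxymethyl member's reaction energy shifts by +2.2 kcal/mol between the gas phase and the conductor-like model of toluene; the methoxy member's shifts by +2.2 kcal/mol; the difference is -7.9 kcal/mol both times: unchanged to the tenth. For this class the count runs over 545 pairs, which draw on 374 reactions: 0.4 kcal/mol is the median size of a difference's change, 2.3 kcal/mol that of a reaction energy's shift; in eight pairs out of ten the change is 0.8 kcal/mol or less; a lower member is named in the gas phase in 468 pairs; in the conductor-like model of toluene that member stays lower in 462, gives way in none, and the call is too close in 6; that count includes this pair. Looking ahead to the next pair of this class, no correction is applied: the difference in the gas phase is taken over in the conductor-like model of toluene, and eight times out of ten that misses by 0.8 kcal/mol or less; in 462 of the 468 ranked pairs the lower member stays the same; the 0.4 kcal/mol of a difference compares with 2.3 kcal/mol for a reaction energy on its own: at least double; what is measured is the change of medium, not the error of the continuum model. The rule holds exactly here: the difference is the same to the tenth at both settings; the ranking is the same both times: the methoxy member lies lower in the gas phase and in the conductor-like model of toluene.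

How often such an estimate holds was counted on some computed cases of the class; for further cases it may hold less often.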